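Drawn as `CC(C)O[C@H:3]1[CH2:8][C@@H:9]2[CH:7]=[CH:11][C@H:5]1[CH:1]=[CH:4]2>>CC(C)O[CH:3]=[CH2:8].[cH:9]1[cH:7][cH:11][cH:5][cH:1][cH:4]1`, the reactant carries an isopropoxy group, attached through its oxygen, on C3, and C3 has one hydrogen besides. The step drawn here, read from left to right, is a retro-Diels-Alder loss of an alkene from a bicyclooctadiene to an arene. Next to C3 stands C8, a methylene carbon, and these two carbons form the saturated bridge between the bridgehead carbons C5 and C9, each of which bears one hydrogen. The other two bridges hold C7-C11 and C1-C4, each drawn as a double bond. Two bonds break: C9-C8 and C5-C3. C3-C8 rises to a double bond, and the alkene released is isopropyl vinyl ether, with the oxygen on C3 and C8 as its methylene end. The six carbons C9, C7, C11, C5, C1 and C4 make up the ring of benzene. In that ring C9-C7, C9-C4, C11-C5 and C5-C1, drawn single in the reactant, gain double-bond character, while C7-C11 and C1-C4 give up part of theirs. As its zero a barrier has the reactant at its lowest located minimum; all barriers rest on electronic energies from B3LYP-D3(BJ)/def2-SVP; the geometries are those optimised in the gas phase, and a solvent model enters by single-point energies on them. This step's barrier is 27.2 kcal/mol in the gas phase and 26.9 kcal/mol in a conductor-like polarizable continuum model of acetonitrile; that makes a shift of -0.3 kcal/mol. Looking at all 158 counted steps of this class, the shifts centre on a median of -0.7 kcal/mol, with eight of ten inside -1.2 kcal/mol to -0.1 kcal/mol; this step belongs to those counted and lies within that span. For a further step that belongs to this class, take 0.7 kcal/mol off its barrier in the gas phase to estimate the one in the conductor-like model of acetonitrile, in most cases within 0.6 kcal/mol (so far does the span reach from its median); that margin is on the change of medium alone; the margin of this class is larger than half of its median shift (0.6 kcal/mol against 0.7 kcal/mol): in eight of ten counted steps the barrier shifts the same way, by -1.2 kcal/mol at one end and -0.1 kcal/mol at the other. This step's barrier by the rule is 27.2 kcal/mol less 0.7 kcal/mol, which is 26.5 kcal/mol; the calculation in the conductor-like model of acetonitrile gives 26.9 kcal/mol; the gap, 0.4 kcal/mol, lies inside the margin; had nothing been taken off, only 0.3 kcal/mol would lie between the two: this step is served better without the rule.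

How often such an estimate holds was counted on some computed cases of the class; for further cases it may hold less often.

With the geometries unchanged, a better level, ωB97M-V/def2-TZVP, gives this step a gas-phase barrier of 35.3 kcal/mol.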